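In the diazo compound `C[CH:3]=[N+:2]=[N-:6]`, the carbon C3 bears a methyl group and one hydrogen and is bonded to the central nitrogen N2, which in turn is bonded to the terminal nitrogen N6. In the nitrile `CN(C)[C:9]#[N:1]`, the carbon C9 bears a dimethylamino group through that group's nitrogen and is triply bonded to the terminal nitrogen N1. N6 and N1 carry no substituent. The reaction is `C[CH:3]=[N+:2]=[N-:6].CN(C)[C:9]#[N:1]>>CN(C)[C:9]1=[N:1][N:6]=[N:2][C@H:3]1C`. The step drawn here, read from left to right, is a 1,3-dipolar cycloaddition of a diazo compound to a nitrile.

The diazo compound brings a chain of three atoms, C3, N2 and N6, with a positive formal charge on N2 and a negative formal charge on N6. The nitrile brings two atoms, C9 and N1. Two bonds form. The new bond C3-C9 joins the carbon of the diazo compound to the carbon of the nitrile, so each substituted carbon becomes bonded to the other. The new bond N6-N1 joins the two terminal nitrogens, neither of which has a substituent. C3-N2 drops to a single bond. C9-N1 is drawn as a triple bond in the nitrile and as a double bond in the product. N2-N6 is drawn as a double bond on each side of the arrow. No bond is drawn as broken, and no atom leaves.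

The product `CN(C)[C:9]1=[N:1][N:6]=[N:2][C@H:3]1C` is a neutral ring made up of C3, C9, N1, N6 and N2, and it is drawn with no formal charges. C3 is a ring carbon that still carries its methyl group and its hydrogen, and it is a stereocentre, drawn with one configuration. It has N2 and C9 as its ring neighbours. C9 still carries the dimethylamino group and is doubly bonded to N1. At the transition state, the reacting atoms form a ring of five atoms.

Energies are electronic, at B3LYP-D3(BJ)/def2-SVP in the gas phase, counted from the complex of the two partners; how far a bond has come means the share made of its change in Wiberg bond order between the path's two ends. This step's barrier is 26.3 kcal/mol and its reaction energy -17.3 kcal/mol. The saddle point has C3-C9 at 2.13 Å (bond order 0.37) and N6-N1 at 2.29 Å (bond order 0.26). On the mean the two forming bonds have come 30% of their way at the saddle point; the 53 steps of its class computed alike show a median of 33%, eight of ten between 28% and 37%: this step lies inside that span. Of these steps the half with a reaction energy of -10.0 kcal/mol or under has its saddle points at a median of 31%, the other half at 36%: in this class the bonds have come less far at the saddle points of the more downhill steps; this step is of the more downhill half. Its class beside two others computed alike, in the order of their median reaction energies; each gives that median and the median of how far the bonds have come at the saddle points: 244 steps of the kind a [4+2] cycloaddition of an alpha-oxoketene with an alkyne to a 4H-pyran-4-one: -58.4 kcal/mol, 24%; 165 steps of the kind a [3,3]-sigmatropic rearrangement of an allylic cyanate or thiocyanate to an isocyanate or isothiocyanate: -29.7 kcal/mol, 38%; this step's own class, 53 steps: -10.0 kcal/mol, 33%. Over the steps of this step's class the bond in C3-C9's place is the further along at the saddle point in 55 of every 100, the one in N6-N1's place in 0; in 45 the two are level or no call can be made; for this step no call can be made. In this step's class the bonds have come within 5 points of the class's median in eight of ten or more of the steps: so much to allow for on a next step of the class; less far the more downhill that next step is.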